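The bonds to make and break in `C=[C:3]=[C:2](C)[N:8]=[C:9](C)[CH3:4]>>C=[C:3]([C:2](C)=[N+:8]=[C-:9]C)[CH3:4]`: C4-C3 forms and C4-C9 breaks. Sorted by what happens to the bonds, this step stands with steps that start from one molecule, from a public data set, recomputed alike, in which likewise a carbon-carbon bond forms, a carbon-carbon bond breaks, a carbon-nitrogen single bond becomes a double bond and a carbon-carbon double bond becomes a single bond. Membership goes by the changing bonds and by which of them share an atom, not by what else the molecule bears; the largest member has 9 non-hydrogen atoms.

The reactant is a single open-chain molecule of eight non-hydrogen atoms, and it carries two unsaturated units joined through N8. One is an allene: a terminal methylene double-bonded to C3, and C3 double-bonded to C2. C3 bears no hydrogen and no substituent. C2 bears a methyl group and N8. The other unit is an imine, with N8 double-bonded to C9. C9 bears two methyl groups, and C4 is the carbon of one of them. That methyl group is what travels: C4 passes from one end of the four-atom chain C9, N8, C2, C3 to the other. C2-C3 drops to a single bond and C2-N8 rises to a double bond. New in the product are the methyl group on C3 and a cumulated run of double bonds from C2 through N8 to C9. N8 bears a formal positive charge, and C9, left with one methyl group, bears a formal negative charge.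

Electronic energies in the gas phase, barriers from the minimum at the reactant end of the path; both levels on geometries from B3LYP-D3(BJ)/def2-SVP. 75.6 kcal/mol at B3LYP/def2-SVP, 74.9 kcal/mol at B3LYP-D3(BJ)/def2-SVP: this step's barrier moves by -0.7 kcal/mol between the two. In its class, 38 steps computed alike, the same change comes to -1.1 kcal/mol in the median and to between -2.3 kcal/mol and +0.2 kcal/mol in eight of ten: this step lies inside that span. Here the allowance outweighs the class's median move, -1.1 kcal/mol; take the barrier at B3LYP/def2-SVP of a next step computed alike and add the median of its class; the barrier at B3LYP-D3(BJ)/def2-SVP should lie within 1.3 kcal/mol of that: the sum lay that near in eight of ten or more of the steps counted. This step's own barriers, 75.6 kcal/mol at B3LYP/def2-SVP and 74.9 kcal/mol at B3LYP-D3(BJ)/def2-SVP, differ by 0.7 kcal/mol; the class's median added gives a sum of 74.5 kcal/mol, 0.4 kcal/mol away: within the allowance. The 38 steps counted include this step.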